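`C1CC([C:9]2=[CH:4][CH2:6][N:5]=[N:8][CH2:3]2)C1>>C1CC([C:9]([CH:4]=[CH2:6])=[CH2:3])C1.[N:8]#[N:5]`

`[CH:4]1=[CH:9][CH2:3][N:8]=[N:5][CH2:6]1>>[CH:4]([CH:9]=[CH2:3])=[CH2:6].[N:8]#[N:5]`

Read from left to right, both reactions drawn here are of one class: each is a retro-Diels-Alder loss of dinitrogen from a 3,6-dihydropyridazine to a diene.

One change separates the two drawings: C9 carries a cyclobutyl group in the cyclobutyl member and a hydrogen in the hydrogen member. Each reactant is a six-membered ring with two nitrogens side by side. Round the ring the atoms run C3, C9, C4, C6, N5, N8 and back to C3. C9-C4 and N5-N8 are drawn double, and C3 and C6 are the methylene carbons that hold the nitrogens. In both members two bonds break, C3-N8 and C6-N5, and no bond is drawn as forming. In the same step C9-C4 drops to a single bond, C3-C9 rises to a double bond, C4-C6 rises to a double bond, and N5-N8 rises to a triple bond. The group's atom, C9, is on neither breaking bond. It sits directly next to C3, and C6 lies two bonds from it, through C4. The ring opens, and N5 and N8 end up as dinitrogen. C3, C9, C4 and C6 stay as an open four-carbon chain: butadiene in the hydrogen member, and in the cyclobutyl member that chain with the cyclobutyl group on inner carbon C9.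

Which barrier is the lower is said only for gaps over 1.0 kcal/mol; for either member a barrier is the height above the reactant at its lowest located minimum; the barriers are told in electronic energy, all of them at B3LYP-D3(BJ)/def2-SVP; no structure is optimised anew in the solvent model: the geometries are the gas-phase ones.

For the cyclobutyl member the barrier in the gas phase is 10.6 kcal/mol, for the hydrogen member it is 9.3 kcal/mol; the hydrogen member's is the lower by 1.3 kcal/mol.

In a conductor-like polarizable continuum model of toluene the calculation gives 11.8 kcal/mol for the cyclobutyl member and 10.4 kcal/mol for the hydrogen member; the gap is 1.4 kcal/mol, and the lower barrier is the hydrogen member's.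

Going from the gas phase to the conductor-like model of toluene, the barrier of the cyclobutyl member moves by +1.2 kcal/mol, that of the hydrogen member by +1.1 kcal/mol: the gap (the hydrogen member's barrier less the cyclobutyl member's) goes from -1.3 kcal/mol to -1.4 kcal/mol and so moves by 0.1 kcal/mol.

Among 315 counted pairs that 253 reactions of the class form, 1.1 kcal/mol is the median size of a barrier's move and 0.2 kcal/mol that of a gap's; eight of ten gaps move by 0.4 kcal/mol or less; where the gap is called in the gas phase, in 144 pairs, the order holds in the conductor-like model of toluene in 127, turns in none and is too close to call in 17; this pair is among those counted.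

Turning to a further pair of the class, the gap in the gas phase carries over to the conductor-like model of toluene as it is, within 0.4 kcal/mol in eight cases of ten; the barriers themselves move at least twice as far: 1.1 kcal/mol in the median against 0.2 kcal/mol; what is counted is how the change of medium carries through a pair, not the error of the continuum model.

Worked on this pair: a move of 0.1 kcal/mol, within the 0.4 kcal/mol that eight of ten keep; the hydrogen member has the lower barrier in the gas phase and in the conductor-like model of toluene alike: the order holds.

How often such an estimate holds was counted on some computed cases of the class; for further cases it may hold less often.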